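What happens to the atoms in this step, and what can I carry from it to a further step of the same kind?

Let us begin with what the drawing puts at the reacting atoms. One molecule on the left is `COC(=O)[N-:5][N+:3](C)=[CH2:7]`: N5 bears a negative formal charge and a methoxycarbonyl group, its neighbour N3 bears a positive formal charge and a methyl group, and C7 is a methylene end doubly bonded to N3. The other molecule on the left is `CO[CH:4]=[CH2:6]`: C4 bears a methoxy group and one hydrogen, and C6, doubly bonded to C4, is a methylene end. The right side holds one molecule, `COC(=O)[N:5]1[N:3](C)[CH2:7][CH2:6][C@H:4]1OC`.

The step drawn here, read from left to right, is a 1,3-dipolar cycloaddition of an azomethine imine to an alkene.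

Now compare the two sides bond by bond. C7-C6 forms, joining the two methylene ends. N5-C4 forms, joining the nitrogen that bears the methoxycarbonyl group to the carbon that bears the methoxy group. No pair of bonded atoms comes apart: C7-N3 drops to a single bond, and C6-C4 drops to a single bond. The two new bonds close a ring of five atoms: N5, N3, C7, C6 and C4. Both formal charges are gone on the right. C4 now has four different partners, namely N5, C6, the methoxy oxygen and a hydrogen, and the product is drawn with one defined configuration there.

Electronic energies in the gas phase are used throughout; each reaction energy is taken between the separate, relaxed molecules of the two sides; the geometries come from B3LYP-D3(BJ)/def2-SVP and stay the same at both levels.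

For this step the calculation gives a reaction energy of -51.1 kcal/mol at M06-2X/def2-TZVP and of -54.4 kcal/mol at ωB97M-V/def2-TZVP: the reaction energy shifts by -3.3 kcal/mol.

For this class (238 counted steps), the shift has a median of -2.9 kcal/mol, eight of ten from -3.4 kcal/mol to -2.3 kcal/mol; this step is among those counted and lies inside that span.

With a further step of this class in hand, the class's rule gives that step's reaction energy at ωB97M-V/def2-TZVP as the one at M06-2X/def2-TZVP less 2.9 kcal/mol, with a margin of 0.6 kcal/mol (how far that span reaches from its median); it is the shift's spread that the margin measures: how near either level comes to the true value is another matter.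

Applied to this step, the rule turns -51.1 kcal/mol into -54.0 kcal/mol (less 2.9 kcal/mol); the calculation at ωB97M-V/def2-TZVP has -54.4 kcal/mol; the two values lie 0.4 kcal/mol apart, inside the margin.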